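Two molecules can join in two ways. Both paths start from `[CH:9]#[N+:6][CH2-:8]` and `CO/[CH:3]=[CH:1]/C`. In the three-atom molecule, N6 carries the formal positive charge and stands between two carbons: C9, which has one hydrogen and a triple bond to N6, and C8, a methylene end with the formal negative charge. In the alkene, C3 bears the methoxy group, C1 bears the methyl group, and a double bond joins the two. Either drawn product is a five-membered ring holding one nitrogen.

What differs is the pairing of the carbons. On path 2, C9-C3 forms and C8-C1 forms. The whole change reads `[CH:9]#[N+:6][CH2-:8].CO/[CH:3]=[CH:1]/C>>CO[C@H:3]1[CH:9]=[N:6][CH2:8][C@@H:1]1C`, with `CO[C@H:3]1[CH:9]=[N:6][CH2:8][C@@H:1]1C` as the product. On path 1, C9-C1 forms and C8-C3 forms. That change reads `[CH:9]#[N+:6][CH2-:8].CO/[CH:3]=[CH:1]/C>>CO[C@H:3]1[CH2:8][N:6]=[CH:9][C@@H:1]1C`, with `CO[C@H:3]1[CH2:8][N:6]=[CH:9][C@@H:1]1C` as the product. On each path the alkene bond between C3 and C1 drops to a single bond, and the triple bond between C9 and N6 drops to a double bond. Three questions are open. What do the new bonds look like at each transition state? How high is each barrier? And in what do the two transition states differ?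

Path 2 pairs C9 with the methoxy carbon and C8 with the methyl carbon. The optimised structure has C9-C3 at 2.44 Å and C8-C1 at 2.37 Å at the transition state of path 2. A second measure of the new bonds is their bond order. By bond order is meant the Wiberg bond order in the IAO basis, at B3LYP-D3(BJ)/def2-SVP. On that measure, C9-C3 has covered 25% of the way to its product bond order at the transition state of path 2, and C8-C1 has covered 29% of the way to its product bond order.

Path 1 swaps the pairing: C9 meets the methyl carbon and C8 meets the methoxy carbon. The computed structure shows C9-C1 at 2.37 Å and C8-C3 at 2.38 Å at the transition state of path 1. In terms of bond order, C9-C1 has covered 28% of the way to its product bond order, while C8-C3 has covered 29% of the way to its product bond order.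

With both structures in hand, the next question is their height. Unless something else is named, an energy here is an electronic energy at ωB97M-V/def2-TZVP on geometries from B3LYP-D3(BJ)/def2-SVP in the gas phase, and a barrier is counted from the separated molecules. How high does each path reach? In the calculation, the barrier in electronic energy above the separated molecules at ωB97M-V/def2-TZVP//B3LYP-D3(BJ)/def2-SVP in the gas phase on path 1, 13.4 kcal/mol, and that on path 2, 12.8 kcal/mol, are about the same. Written as a gap, the barrier in electronic energy above the separated molecules at ωB97M-V/def2-TZVP//B3LYP-D3(BJ)/def2-SVP in the gas phase of path 2 and that of path 1 lie 0.6 kcal/mol apart, which counts as about the same. As for a verdict, path 2 and path 1 lie too close to name a winner.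

That leaves the transition states themselves, one at a time. Are the two new bonds of a single structure alike? Path 2 goes under this question with its lengths: C9-C3 at the transition state of path 2, 2.44 Å, is longer than C8-C1, 2.37 Å. As for their progress, at the transition state of path 2, C8-C1 and C9-C3 are about equally far along.

Path 1 comes next. C9-C1 at the transition state of path 1, 2.37 Å, and C8-C3, 2.38 Å, are about the same, and C8-C3 and C9-C1 are about equally far along at the transition state of path 1.

Where do these structures stand on the way from the separated molecules to the ring? The transition state is early in both paths.

And what of the two products? The reaction energy in electronic energy between the separate, relaxed molecules of the two sides at ωB97M-V/def2-TZVP//B3LYP-D3(BJ)/def2-SVP in the gas phase on path 1, -72.9 kcal/mol, is lower than that on path 2, -71.4 kcal/mol.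

One question remains: how do the two barriers stand with the energies of the geometry calculation itself? The barrier in electronic energy above the separated molecules at B3LYP-D3(BJ)/def2-SVP in the gas phase on path 1, 10.6 kcal/mol, and that on path 2, 10.2 kcal/mol, are about the same.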